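`COC(OC)[C@H:9]([CH:1]=[CH2:5])[N+:3](C)(C)[O-:6]>>COC(OC)/[CH:9]=[CH:1]\[CH2:5][O:6][N:3](C)C`

`C[N+:3](C)([C@@H:9](c1ccc(Br)cc1)[CH:1]=[CH2:5])[O-:6]>>C[N:3](C)[O:6][CH2:5]/[CH:1]=[CH:9]\c1ccc(Br)cc1`

The pair shown is made of two reactions of a single class: each time, from left to right as drawn, a [2,3]-Meisenheimer rearrangement of an allylic amine oxide.

One group separates the two drawings: on C9, the dimethoxymethyl member carries a carbon bearing two methoxy groups, and the 4-bromophenyl member carries a benzene ring with bromine para to the point of attachment. On the left-hand side of each reaction stands an amine oxide. N3 bears the positive charge and is bonded to two methyl groups, to C9 and to O6, which bears the negative charge. C9 is also bonded to C1, and C1 is double-bonded to the end carbon C5. On the right-hand side stands an uncharged open chain, running from N3 through O6 to C5, then C1, then C9. The change is the same for both members. The right-hand side has a new bond, C5-O6, and C9-N3 is lost. C1-C9 rises to a double bond, and C5-C1 drops to a single bond. The changed group sits directly on C9, an atom whose bond to N3 breaks. On the left-hand side, C9 is the carbon attached to nitrogen; on the right-hand side, it is the alkene carbon at the end of the chain.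

The same structures, those optimised in the gas phase, are used in both media; neither the kind of energy nor the level changes: each number is an electronic reaction energy at B3LYP-D3(BJ)/def2-SVP; lower means more negative or less positive, and a lower member is named only where the two differ by more than 1.0 kcal/mol; a reaction energy is, for both members, the difference between the reactant and the product, each at its lowest located minimum, left-hand side subtracted from right-hand side.

In the gas phase the reaction energy of the dimethoxymethyl member is -16.1 kcal/mol and that of the 4-bromophenyl member -16.8 kcal/mol: a difference of 0.7 kcal/mol, too close to call.

The dimethoxymethyl member has a reaction energy of -9.5 kcal/mol in a conductor-like polarizable continuum model of acetonitrile, the 4-bromophenyl member one of -10.8 kcal/mol, so that the 4-bromophenyl member lies 1.3 kcal/mol lower.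

The difference, the 4-bromophenyl member's reaction energy less the dimethoxymethyl member's, is what a formal exchange would cost or give: the 4-bromophenyl member's reaction forwards together with the dimethoxymethyl member's backwards.

From the gas phase to the conductor-like model of acetonitrile, +6.6 kcal/mol is the shift of the dimethoxymethyl member's reaction energy and +6.0 kcal/mol that of the 4-bromophenyl member's: the difference goes from -0.7 kcal/mol to -1.3 kcal/mol, a change of 0.6 kcal/mol.

From 81 reactions of this class 128 pairs were formed and counted: one reaction energy shifts by 6.6 kcal/mol and a pair's difference by 0.8 kcal/mol (median sizes); in eight pairs out of ten the difference changes by 1.3 kcal/mol at most; for the 81 pairs that can be ranked in the gas phase, the ranking in the conductor-like model of acetonitrile is the same in 72, reversed in none and too close to call in 9; the pairs counted for the class include this pair.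

Given a further pair from this class, carry the difference in the gas phase over unchanged; eight times out of ten the difference in the conductor-like model of acetonitrile lies within 1.3 kcal/mol of that; in 72 of the 81 ranked pairs the lower member stays the same; for a single reaction energy the median shift is 6.6 kcal/mol: at least twice a difference's 0.8 kcal/mol; agreement between the two settings is counted; the accuracy of the continuum model is a separate matter.

This pair's own difference changes by 0.6 kcal/mol between the two settings, within the rule's 1.3 kcal/mol; no ranking can be given in the gas phase; in the conductor-like model of acetonitrile the 4-bromophenyl member is the lower.

How often such an estimate holds was counted on some computed cases of the class; for further cases it may hold less often.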